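The case opens with the drawn reactants and products: `C1=C(c2oc3ccccc3c2-c2ccccc2)C2CCN1[CH2:6]C2.O=C1c2ccccc2C(=O)[N:8]1[O:1]>>C1=C(c2oc3ccccc3c2-c2ccccc2)[C@H]2CCN1[CH:6]C2.O=C1c2ccccc2C(=O)[N:8]1[OH:1]`. In the substrate, C6 is a methylene carbon bonded to the ring nitrogen of a bicyclic amine, and it carries H6. That nitrogen also bears an alkene carbon, and the other alkene carbon carries a benzofuran ring with a phenyl group on it. In the phthalimide oxyl, O1 is bonded to N8 of the imide ring and is drawn as the radical centre. In the products the former H6 sits on O1, and C6 is drawn as a carbon radical next to the same nitrogen. The C6-H6 bond breaks and the H6-O1 bond forms.

As drawn, the step is a hydrogen atom transfer to the phthalimide N-oxyl radical.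

How large is the barrier, and how long are the changing bonds at the transition state, for a reader who has only the drawings? The forecaster was given the drawings, the changing bonds, the method and the questions, and no number. It reasoned that a carbon next to an amine nitrogen would normally give a well-stabilised radical. The forecaster argued that the rigid frame would hold the lone pair nearly orthogonal to the breaking bond, so that this help would be largely lost. It expected the carbon-hydrogen bond to stay strong, close to that of an ordinary secondary alkane. The forecaster judged the oxygen-hydrogen bond of the hydroxy imide to be considerably weaker and expected an uphill step. Polar effects should give some help, with the oxyl drawing charge from the amine-bearing carbon in the transition state. The forecaster inferred a single value for the barrier from these points. It reasoned that an uphill step would have a late transition state, with a stretched carbon-hydrogen bond and a short oxygen-hydrogen distance.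

The zero is the two partners' complex, with gas-phase electronic energy. OrbMol v2 (a neural network potential) produced structures and energies. The potential stands in for ωB97M-V/def2-TZVPD. A small network taught on like steps at the potential's target DFT level adjusted the electronic energies and left the geometries unchanged.

For the transfer of H6 the calculation finds a 24.1 kcal/mol barrier. The blind guess of 17.0 kcal/mol for the barrier lies 7.1 kcal/mol under the calculated value. The step as a whole carries an energy of reaction of 14.1 kcal/mol, between the two end minima, where the products stay together as one complex. The start is one located arrangement of the partners, in one conformer, which need not be the lowest.

The optimised structures of the oxyl unit show N8-O1 at 1.25 Å at the path's reactant end, an N8-O1 distance of 1.33 Å at the saddle point and an N8-O1 distance of 1.36 Å in the path's last minimum. On the oxygen side of the transferring hydrogen, the geometries have H6-O1 at 0.98 Å at the path's end and an H6-O1 distance of 1.21 Å at the transition state. The guess of 1.20 Å for H6-O1 is 0.01 Å shorter than the calculated value. On the carbon side, the computed structures have a C6-H6 length of 1.09 Å in the path's first minimum and a C6-H6 distance of 1.33 Å at the transition state. The guess of 1.32 Å for C6-H6 is 0.01 Å shorter than the calculated value. The electronic energies hold no zero-point energy, and a hydrogen moves in this step.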